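`Cc1cc[cH:4][c:5]([NH:6][C:3](=[O:2])[C@H:7](CC(C)C)NS(=O)(=O)c2ccc3oc(=O)n(C)c3c2)c1C`

Take the rings first, as you asked how this amide turns. A benzene ring is bonded through C5 to N6; one ring neighbour of C5 bears a methyl group, the next ring atom along bears another, and the neighbour on the other side is C4, which carries hydrogen. At the far end of the chain, a second benzene ring is fused to a ring holding an oxygen, a carbonyl carbon and a nitrogen with a methyl group. A sulfonyl group joins that fused system to a nitrogen on C7. Here is the whole molecule: `Cc1cc[cH:4][c:5]([NH:6][C:3](=[O:2])[C@H:7](CC(C)C)NS(=O)(=O)c2ccc3oc(=O)n(C)c3c2)c1C`

Between the ring systems, N6 carries H6 and C3, while C3 carries O2 and C7. C7 also bears an isobutyl group and the sulfonamide nitrogen, and these groups ride beside the moving part. No bond forms or breaks: this is a rotation about the bond from carbon to nitrogen in an N-aryl amide. The bond in question is C3-N6, with O2 and C7 on its carbonyl end and H6 and C5 on its nitrogen end. The origin of structures and energies is a neural network potential named OrbMol v2.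

The drawing leaves several things open. Which atom stands on the side of O2 at each end of the motion? How far does C3-N6 stretch on the way? Does N6 keep its shape? Does the aryl ring stay still on its own bond? What does the trip cost?

Carry those questions through the three points. The side of O2 is held by C5 at the outset and by H6 at the finish. At the top the dihedral angle O2-C3-N6-H6 comes to 57°; it is about 175° at the outset and about -5° at the finish. The torsion O2-C3-N6-C5 passes from about 10° at the outset to -71° at the top and to about -175° at the finish. At the top C5 and H6 straddle the carbonyl plane and lean toward O2.

Now look at the bond itself and its neighbour on the carbonyl side. C3-N6 is 1.43 Å at the top, against 1.36 Å at the outset and 1.36 Å at the finish. C3-C7 is 1.52 Å at the top, against 1.53 Å at the outset and 1.53 Å at the finish.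

Next comes the nitrogen. The sum of the three bond angles at N6 goes from 358° at the outset to about 340° at the top and to 359° at the finish.

The aryl ring has its own answer. A turn about C5-N6 comes with the motion. The tilt about C5-N6, counted from flat, is about 30° at the outset, about 10° at the top and about 75° at the finish.

Then comes the cost. Gas-phase electronic energy is meant, measured from the starting minimum, unless said otherwise. The path crosses a saddle point 22.3 kcal/mol above the start in electronic energy and meets a free energy barrier of 20.4 kcal/mol at 298 K (low modes treated after Grimme). One starting conformer underlies the barrier. The second minimum sits 5.1 kcal/mol above the first in electronic energy. In free energy at 298 K the end lies at 3.6 kcal/mol against the start. The potential was trained to match ωB97M-V with def2-TZVPD. The second minimum faces a barrier of 17.2 kcal/mol in electronic energy for the way back. Just one of the two paths over the top was computed.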